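A: The bonds at stake carry their labels in `Brc1ccc([S@:6](=[O:7])[S:1][CH2:5]c2ccccc2)cc1>>Brc1ccc([S:6][OH:7])cc1.c1ccc([CH:5]=[S:1])cc1`. H5-O7 forms, H5-C5 breaks and S1-S6 breaks, while C5-S1 rises to a double bond and S6-O7 drops to a single bond.

B: Where do those atoms sit in the reactant?

A: S6 carries the bromine-bearing ring, O7 and S1. S1 is joined to C5, and C5 bears the phenyl ring and H5. H5 passes from C5 to O7, S6 keeps O7, and S1 stays with C5. As drawn, from left to right, this step is a syn elimination of a thiosulfinate over five centres, giving a thiocarbonyl compound and a sulfenic acid.

B: Which structures carry the energies?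

A: The saddle point and the minima on both sides were optimised at B3LYP-D3(BJ)/def2-SVP, in the gas phase. Every other level here is a single point on those structures.

B: Two questions, then. How high is the barrier at the level of the optimisation, and how far does that number shift at each of the others?

A: Start with the convention. Unless the sentence names something else, read every energy as electronic energy at B3LYP-D3(BJ)/def2-SVP in the gas phase and every barrier as measured from the reactant at its lowest located minimum. The calculation gives a 14.6 kcal/mol barrier at B3LYP-D3(BJ)/def2-SVP in the gas phase, in electronic energy, above the reactant at its lowest located minimum. Across the step, the computed figure is a reaction energy of 10.1 kcal/mol at B3LYP-D3(BJ)/def2-SVP in the gas phase, in electronic energy, between the separate, relaxed molecules of the two sides.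

B: What does B3LYP-D3(BJ)/6-31G(d) give on those structures?

A: Its single point yields an 18.7 kcal/mol barrier at B3LYP-D3(BJ)/6-31G(d)//B3LYP-D3(BJ)/def2-SVP in the gas phase, in electronic energy, above the reactant at its lowest located minimum. For the two sides of the step it yields a reaction energy of 12.3 kcal/mol at B3LYP-D3(BJ)/6-31G(d)//B3LYP-D3(BJ)/def2-SVP in the gas phase, in electronic energy, between the separate, relaxed molecules of the two sides.

B: How far is that barrier from the one at the level of the optimisation?

A: Set against B3LYP-D3(BJ)/def2-SVP, B3LYP-D3(BJ)/6-31G(d)//B3LYP-D3(BJ)/def2-SVP raises the barrier, counted from the reactant at its lowest located minimum, by 4.1 kcal/mol; both barriers are in electronic energy in the gas phase.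

B: Now the next basis set, B3LYP-D3(BJ)/def2-TZVP.

A: The step shows a 22.0 kcal/mol barrier at B3LYP-D3(BJ)/def2-TZVP//B3LYP-D3(BJ)/def2-SVP in the gas phase, in electronic energy, above the reactant at its lowest located minimum. Its two sides stand at a reaction energy of 17.8 kcal/mol at B3LYP-D3(BJ)/def2-TZVP//B3LYP-D3(BJ)/def2-SVP in the gas phase, in electronic energy, between the separate, relaxed molecules of the two sides. Set against B3LYP-D3(BJ)/def2-SVP, B3LYP-D3(BJ)/def2-TZVP//B3LYP-D3(BJ)/def2-SVP raises the barrier, counted from the reactant at its lowest located minimum, by 7.4 kcal/mol; both barriers are in electronic energy in the gas phase.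

B: And with a different functional, PBE0-D3(BJ)/def2-SVP?

A: This single point has a 14.8 kcal/mol barrier at PBE0-D3(BJ)/def2-SVP//B3LYP-D3(BJ)/def2-SVP in the gas phase, in electronic energy, above the reactant at its lowest located minimum. The computed figure for the two sides is a reaction energy of 12.9 kcal/mol at PBE0-D3(BJ)/def2-SVP//B3LYP-D3(BJ)/def2-SVP in the gas phase, in electronic energy, between the separate, relaxed molecules of the two sides. Set against B3LYP-D3(BJ)/def2-SVP, PBE0-D3(BJ)/def2-SVP//B3LYP-D3(BJ)/def2-SVP moves the barrier, counted from the reactant at its lowest located minimum, by 0.2 kcal/mol: the two values count as about the same; both barriers are in electronic energy in the gas phase.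

B: One level remains, M06-2X/def2-TZVP. What does the step show there?

A: In the calculation the step carries a 24.2 kcal/mol barrier at M06-2X/def2-TZVP//B3LYP-D3(BJ)/def2-SVP in the gas phase, in electronic energy, above the reactant at its lowest located minimum. Its two sides stand at a reaction energy of 14.4 kcal/mol at M06-2X/def2-TZVP//B3LYP-D3(BJ)/def2-SVP in the gas phase, in electronic energy, between the separate, relaxed molecules of the two sides. Set against B3LYP-D3(BJ)/def2-SVP, M06-2X/def2-TZVP//B3LYP-D3(BJ)/def2-SVP raises the barrier, counted from the reactant at its lowest located minimum, by 9.6 kcal/mol; both barriers are in electronic energy in the gas phase.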